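The forecaster saw the structures, the bonds that change, the level and the medium, and it saw no number of the calculation. It had no energy, no length and no charge to go on. The drawing alone has to carry the first part of the reasoning: `COC[C:1]#[N+:4][S-:5].CC(C)(C)[C:9]#[CH:8]>>COC[c:1]1[n:4][s:5][cH:8][c:9]1C(C)(C)C`.

The step drawn here, read from left to right, is a 1,3-dipolar cycloaddition of a nitrile sulfide to an alkyne.

Partner A is `COC[C:1]#[N+:4][S-:5]`, which bears C1, N4 and S5, and partner B is `[CH:8]#[C:9]C(C)(C)C`, which bears C8 and C9. Two bonds form, C1-C9 and S5-C8. C1 bears the methoxymethyl group, C9 bears the tert-butyl group, and C8 is the terminal alkyne carbon with its hydrogen. The product holds a five-membered ring.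

How high should the barrier be? The forecaster reasoned that a nitrile sulfide was a reactive and weakly bound dipole. It expected frontier orbitals lying close to those of the alkyne. The forecaster thought the tert-butyl group on C9 would add some cost at the forming bond. It reasoned that the same group would also raise the alkyne orbitals and aid the interaction with the carbon end of the dipole. The methoxymethyl group on C1 was thought to be small and nearly neutral in its electronic effect. The forecaster concluded that the lability of the dipole would weigh heaviest in the barrier.

How long should the two contacts be at the transition state? The forecaster reasoned that sulfur was large and soft and formed long bonds. It expected S5-C8 to stand clearly longer than C1-C9 at that point.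

Where on the path should the transition state lie? The forecaster judged the step strongly exothermic, since a high-energy dipole and a triple bond would end up in a ring. It concluded that the transition state should look like the separated partners and lie early.

What does the saddle point look like in the calculation? The optimised structure has a single imaginary frequency of 345i cm-1, and the path has a single stage.

The carbon-carbon contact comes to C1-C9 at 2.43 Å at the transition state, and the forecast of 2.25 Å for C1-C9 is 0.18 Å shorter than the calculated value. The closed ring has C1-C9 at 1.45 Å at the product end of the path.

The sulfur-carbon contact comes to S5-C8 at 2.65 Å at the transition state, and the forecast of 2.55 Å for S5-C8 is 0.10 Å shorter than the calculated value and counts as a hit. In the closed ring the calculation has S5-C8 at 1.72 Å at the product end of the path.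

The next question concerns the bonds themselves, and by bond order is meant the Wiberg bond order in the IAO basis, by charge the IAO charge, at B3LYP-D3(BJ)/def2-SVP. The saddle point carries a C1-C9 bond order of 0.23 at the transition state and an S5-C8 bond order of 0.25. Inside the partners stand a C1-N4 bond order of 2.19 and a C9-C8 bond order of 2.61. How far have the new bonds come? C1-C9 stands at 19% of its change in bond order, and S5-C8 stands at 20% of its change in bond order. The two forming bonds have made 20% of their change in bond order on average, with a synchronicity of 0.95 at the transition state. The blind forecast that the transition state would be early holds: the transition state is early.

Which frontier pairing has the smaller gap? The gap from the HOMO of partner A to the LUMO of partner B at B3LYP-D3(BJ)/def2-SVP, 7.3 eV, is larger than the gap from the HOMO of partner B to the LUMO of partner A at B3LYP-D3(BJ)/def2-SVP, 6.5 eV. The flow of charge at the saddle point is this: partner A has given up 0.04 e of charge at the transition state, and partner B has taken up 0.04 e of charge at the transition state.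

Energies come next. Unless something else is named, an energy here is an electronic energy at ωB97M-V/def2-TZVP on geometries from B3LYP-D3(BJ)/def2-SVP in the gas phase, and a barrier is counted from the complex of the two partners. The step as a whole comes with a reaction energy in electronic energy between the minima at the two ends of the path at ωB97M-V/def2-TZVP//B3LYP-D3(BJ)/def2-SVP in the gas phase that comes to -79.9 kcal/mol.

What does it cost to reach the saddle point? The 13.5 kcal/mol of electronic energy to distort partner A, the 11.7 kcal/mol of electronic energy to distort partner B and the electronic interaction energy of -16.3 kcal/mol between them add up to the barrier of 8.9 kcal/mol in electronic energy above the separated molecules at B3LYP-D3(BJ)/def2-SVP in the gas phase.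

The climb on the home scale comes out as a barrier of 20.6 kcal/mol in electronic energy above the complex of the two partners at ωB97M-V/def2-TZVP//B3LYP-D3(BJ)/def2-SVP in the gas phase. The blind forecast of 12.0 kcal/mol for the barrier in electronic energy above the complex of the two partners at ωB97M-V/def2-TZVP//B3LYP-D3(BJ)/def2-SVP in the gas phase lies 8.6 kcal/mol under the calculated value.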